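`[O:1]=[CH2:4].N[C:5](=O)[OH:8]`

An amino group and a carbonyl oxygen sit on C5 of carbamic acid, `N[C:5](=O)[OH:8]`, beside the hydroxyl oxygen O8, and two hydrogens sit on C4 of formaldehyde, `[CH2:4]=[O:1]`, beside the carbonyl oxygen O1; the step as drawn is `[O:1]=[CH2:4].N[C:5](=O)[OH:8]>>N[C:5](=O)[O:1][CH2:4][OH:8]`. What changes in this step is this: two carbon-oxygen bonds form, a carbon-oxygen bond breaks and a carbon-oxygen double bond becomes a single bond; the class of this step holds steps that start from two molecules, taken from a public data set and computed anew, that share one pattern of such changes with it. For the class it counts which bonds change and which of them share an atom, nothing else in the molecules; no member has more than 10 non-hydrogen atoms. Four atoms react: the two carbons C4 and C5 and the two oxygens O1 and O8. Both carbons are carbonyl carbons, and C5 is the one of the pair that bears nitrogen. O1 is bonded to C4 alone, whereas O8 is bonded to C5 and bears the hydroxyl hydrogen. The C5-O8 bond breaks, and O8 forms the new C4-O8 bond to the formaldehyde carbon. O1 forms the new C5-O1 bond to the carbamic acid carbon, and C4-O1 drops to a single bond. At the saddle point C4, O1, C5 and O8 form a ring of four atoms. The product, `N[C:5](=O)[O:1][CH2:4][OH:8]`, has O1 as a new bridge between C5 and C4: C5 bears the amino group, the carbonyl oxygen and O1, and C4 bears O1, the hydroxyl oxygen O8 and two hydrogens. Electronic energies in the gas phase, barriers from the separated molecules; both levels on geometries from B3LYP-D3(BJ)/def2-SVP. At B3LYP/def2-SVP this step's barrier is 46.5 kcal/mol, at B3LYP-D3(BJ)/def2-SVP 43.2 kcal/mol: a move by -3.3 kcal/mol. The 102 steps of its class computed alike show -4.5 kcal/mol in the median for that change, eight of ten between -6.0 kcal/mol and -3.7 kcal/mol: this step lies over the upper end of that span. For a next step of this class computed alike, add the class's median to its barrier at B3LYP/def2-SVP and allow 1.5 kcal/mol either way for the barrier at B3LYP-D3(BJ)/def2-SVP: the sum lay that near in eight of ten or more of the steps counted. This step's own barriers, 46.5 kcal/mol at B3LYP/def2-SVP and 43.2 kcal/mol at B3LYP-D3(BJ)/def2-SVP, differ by 3.3 kcal/mol; with the median added the sum reads 42.0 kcal/mol and misses by 1.2 kcal/mol: within the allowance; the allowance is the longer of the span's two sides from the median, so a step beyond the end nearer the median can still lie within the allowance. The 102 steps counted include this step.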